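Begin with what the forecaster had on the desk: the drawn structures and the bonds that change. What was missing? Every computed number. Here is the reaction as drawn: `Cc1ccc([N:5]=[N+:2]=[N-:7])cc1.N#C/[CH:3]=[CH:4]\C#N>>Cc1ccc([N:5]2[N:2]=[N:7][C@H:4](C#N)[C@@H:3]2C#N)cc1`. The step drawn here, read from left to right, is a 1,3-dipolar cycloaddition of an azide to an alkene. Partner A is `Cc1ccc([N:5]=[N+:2]=[N-:7])cc1`, which bears N2, N5 and N7, and partner B is `N#C/[CH:3]=[CH:4]\C#N`, which bears C3 and C4.

You can read a good deal off the drawing. Two bonds form, N5-C3 and N7-C4. N5 carries the methylphenyl ring, N2 stands in the middle of the azide chain and N7 is its open end. C3 and C4 each carry a cyano group. The product holds a five-membered ring built from N5, N2, N7, C4 and C3. N5-N2 drops to a single bond, and C3-C4 drops to a single bond.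

What would you reason from here? The forecaster reasoned that the two cyano groups would make partner B strongly electron-poor. It argued that the filled orbital of partner A should donate into the empty orbital of partner B. The forecaster mistakenly expected N7 to carry the larger coefficient of that filled orbital and to be the more nucleophilic end; in an azide both are true of the substituted nitrogen, here N5. The lone pair of N5 was thought to be delocalised into the ring, and that should retard its bond. So the forecaster expected N7-C4 to be shorter than N5-C3 at the transition state.

How high should the barrier be? The forecaster reasoned that the electron-poor partner should lower it relative to a plain alkene. It also reasoned that the loss of translational and rotational freedom should add an entropic cost. And the look of the transition state? Both forming bonds should be clearly engaged yet short of their final lengths, and the forecaster concluded that the transition state should sit centrally between reactants and product.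

Now to the calculation. Take the bond at N5: the optimised structure shows an N5-C3 distance of 2.06 Å at the transition state. The forecast of 2.35 Å for N5-C3 was 0.29 Å too long. At the open end of the azide you find an N7-C4 distance of 2.03 Å. The forecast of 2.15 Å for N7-C4 was 0.12 Å too long, which counts as a hit. N5-C3 at the transition state, 2.06 Å, and N7-C4, 2.03 Å, are about the same. The finished ring has an N5-C3 distance of 1.47 Å at the product end of the path and an N7-C4 distance of 1.50 Å.

How far have these bonds come at the saddle point? Charges are IAO charges and bond orders are Wiberg bond orders in the IAO basis, at B3LYP-D3(BJ)/def2-SVP. The two forming bonds show N5-C3 with a bond order of 0.39 at the transition state and N7-C4 with a bond order of 0.44. Inside the partners, the same structure has N5-N2 with a bond order of 1.38, C3-C4 with a bond order of 1.33 and N2-N7 with a bond order of 2.07. N5-C3 has made 41% of its change in bond order, and N7-C4 has made 45% of its change in bond order. The two forming bonds have made 43% of their change in bond order on average. The blind forecast that the transition state would be central holds: the transition state is central.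

What does reaching this shape cost? The level is B3LYP-D3(BJ)/def2-TZVP//B3LYP-D3(BJ)/def2-SVP in the gas phase, the energies are given in free energy (harmonic, 1 atm) and a barrier is counted from the separated molecules, unless something else is named. The electronic distortion energy of partner B at B3LYP-D3(BJ)/def2-SVP in the gas phase, 11.3 kcal/mol, is smaller than that of partner A, 24.9 kcal/mol. Once distorted, the partners meet with an electronic interaction energy of -23.2 kcal/mol between the two distorted partners at the transition state at B3LYP-D3(BJ)/def2-SVP in the gas phase. The 24.9 kcal/mol of electronic energy to distort partner A, the 11.3 kcal/mol of electronic energy to distort partner B and the electronic interaction energy of -23.2 kcal/mol between them add up to the barrier of 13.0 kcal/mol in electronic energy above the separated molecules at B3LYP-D3(BJ)/def2-SVP in the gas phase. Across the whole step you have a reaction energy that comes to 6.9 kcal/mol in free energy (harmonic, 1 atm) between the separate, relaxed molecules of the two sides at B3LYP-D3(BJ)/def2-TZVP//B3LYP-D3(BJ)/def2-SVP in the gas phase. Last comes the climb itself: the calculation arrives at a 29.4 kcal/mol barrier in free energy (harmonic, 1 atm) above the separated molecules at B3LYP-D3(BJ)/def2-TZVP//B3LYP-D3(BJ)/def2-SVP in the gas phase. The blind forecast of 29.0 kcal/mol for the barrier in free energy (harmonic, 1 atm) above the separated molecules at B3LYP-D3(BJ)/def2-TZVP//B3LYP-D3(BJ)/def2-SVP in the gas phase was 0.4 kcal/mol too low, which counts as a hit. With the geometries unchanged, a better level, ωB97M-V/def2-TZVP, gives this step a reaction energy of -4.2 kcal/mol in free energy. Whether the step is uphill or downhill therefore depends on the level.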